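`COc1ccc(/[CH:9]=[CH:5]/[CH2:2][O:6][CH:8]=[CH2:4])cc1`

What happens to the barrier of this rearrangement when the group on C9 is a cyanomethyl group in place of a 4-methoxyphenyl group?

Let us begin with the drawing, and take the 4-methoxyphenyl member as it stands: `COc1ccc(/[CH:9]=[CH:5]/[CH2:2][O:6][CH:8]=[CH2:4])cc1>>COc1ccc([C@H:9]([CH2:4][CH:8]=[O:6])[CH:5]=[CH2:2])cc1`. The cyanomethyl member starts from `[CH2:4]=[CH:8][O:6][CH2:2]/[CH:5]=[CH:9]/CC#N` and reacts in the same way. In both, O6 links a vinyl unit, C8 and C4, to an allyl unit, C2, C5 and C9. C4-C9 forms and O6-C2 breaks. C8-O6 and C2-C5 each rise to a double bond, while C4-C8 and C5-C9 each drop to a single bond. The changed group stands on C9, an atom that gains a bond. The aryl ring is attached straight to C9, whereas in the other member a methylene unit stands between C9 and the cyano group.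

From these structures the forecaster reasoned that the saturated carbon would insulate the cyano group from the reacting pi system. That group should then act as a slightly electron-poor alkyl group, with a small effect on the barrier. The forecaster judged that conjugation would stabilise the aryl reactant, and that the ring would stabilise the electron-deficient C9 of the transition state still more strongly. The net result should be a gap between the two barriers, with the 4-methoxyphenyl member below the other.

The level is ωB97M-V/def2-TZVP//B3LYP-D3(BJ)/def2-SVP in the gas phase, the energies are given in electronic energy and a barrier is counted from the reactant at its lowest located minimum, unless something else is named. On the order of the two members, the blind forecast that the 4-methoxyphenyl member would have the lower barrier holds: the barrier in electronic energy above the reactant at its lowest located minimum at ωB97M-V/def2-TZVP//B3LYP-D3(BJ)/def2-SVP in the gas phase for the cyanomethyl member, 34.5 kcal/mol, is higher than that for the 4-methoxyphenyl member, 33.2 kcal/mol. The blind forecast of 1.5 kcal/mol for the gap by which the 4-methoxyphenyl member would lie below the other, both barriers taken in electronic energy above the reactant at its lowest located minimum at ωB97M-V/def2-TZVP//B3LYP-D3(BJ)/def2-SVP in the gas phase, came out 0.2 kcal/mol too large, which counts as a hit. Going from one member to the other, the barrier in electronic energy above the reactant at its lowest located minimum at ωB97M-V/def2-TZVP//B3LYP-D3(BJ)/def2-SVP in the gas phase of the 4-methoxyphenyl member lies 1.3 kcal/mol below that of the cyanomethyl member.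

Now let us look at the two transition states. C9 carries the changed group, and C4-C9 is the bond that forms there. C4-C9 at the transition state of the cyanomethyl member, 2.34 Å, is shorter than that bond at the transition state of the 4-methoxyphenyl member, 2.40 Å. O6-C2 is the bond that breaks. O6-C2 at the transition state of the 4-methoxyphenyl member, 2.01 Å, is longer than that bond at the transition state of the cyanomethyl member, 1.93 Å.

Next, how far has each bond come? The bond orders are of Wiberg's kind, in the IAO basis, at B3LYP-D3(BJ)/def2-SVP. The mean share of their change in bond order that the two forming and breaking bonds have made at the transition state of the cyanomethyl member, 43%, and that at the transition state of the 4-methoxyphenyl member, 45%, are about the same. At the transition state of the cyanomethyl member, C4-C9 is less advanced than O6-C2, and O6-C2 is further along than C4-C9 at the transition state of the 4-methoxyphenyl member. As for how evenly the two bonds change, the synchronicity at the transition state of the 4-methoxyphenyl member, 0.65, is smaller than that at the transition state of the cyanomethyl member, 0.74. The transition state is central in both members.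

Turning to where the step ends, the reaction energy in electronic energy between the reactant and the product, each at its lowest located minimum at ωB97M-V/def2-TZVP//B3LYP-D3(BJ)/def2-SVP in the gas phase for the 4-methoxyphenyl member, -13.1 kcal/mol, is higher than that for the cyanomethyl member, -18.1 kcal/mol. A second pair of barrier values belongs beside these: the barrier in electronic energy above the reactant at its lowest located minimum at B3LYP-D3(BJ)/def2-SVP in the gas phase for the cyanomethyl member, 29.4 kcal/mol, is higher than that for the 4-methoxyphenyl member, 27.8 kcal/mol.

Does the C4-C9 distance at the transition state go along with the barrier here?

In this pair the lower barrier in electronic energy above the reactant at its lowest located minimum at ωB97M-V/def2-TZVP//B3LYP-D3(BJ)/def2-SVP in the gas phase goes with the longer C4-C9 distance at the transition state.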